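In `C[n:3]1[n:2][n:1][c:4](-c2ccc(-c3cc(F)cc(F)c3)o2)[n:7]1>>C[N-:3][N+:7]#[C:4]c1ccc(-c2cc(F)cc(F)c2)o1.[N:2]#[N:1]`, the bonds that have to be broken are C4-N1 and N3-N2, and no bond has to be made between atoms that are apart in the reactant. As drawn, from left to right, this step is a loss of dinitrogen from a 2-substituted tetrazole to a nitrile imine. Both breaking bonds lie in the five-membered ring of the reactant, which holds four nitrogen atoms and one carbon and runs N3, N2, N1, C4, N7, closing from N7 back to N3. N3 is the ring nitrogen that carries the methyl group. C4 is the one ring carbon; it bears a furan ring through a furan carbon next to the furan oxygen, and the other carbon next to that oxygen bears a phenyl ring with fluorine at both meta positions. Cutting the two bonds divides the ring into two fragments. One fragment is the pair N2 and N1, which leaves as dinitrogen, with N2-N1 as its triple bond. The other is the open chain of N3, N7 and C4, in which N3 holds a formal negative charge and N7 a formal positive charge, with C4-N7 drawn as a triple bond. N7-N3 joins the two charged nitrogen atoms of that chain. Every structure stays as optimised in the gas phase; a solvent model changes the energy alone; barriers are told in electronic energy, at B3LYP-D3(BJ)/def2-SVP; a barrier is counted from the reactant at its lowest located minimum. This step's barrier stands at 43.8 kcal/mol in the gas phase and at 47.2 kcal/mol in a conductor-like polarizable continuum model of acetonitrile; the shift with the change of medium is +3.4 kcal/mol. With 274 steps of this class counted, eight of ten shifts lie from +1.0 kcal/mol to +3.6 kcal/mol, around a median of +3.0 kcal/mol; this step, itself counted, lies within that span. Should a further step of the class come up, the class's rule gives that step's barrier in the conductor-like model of acetonitrile as the one in the gas phase plus 3.0 kcal/mol; the margin on that is 2.0 kcal/mol, the span's greatest distance from the median; the margin takes up the spread of the shift: how near a continuum model comes to a real solvent is another matter; the margin of this class is larger than half of its median shift (2.0 kcal/mol against 3.0 kcal/mol): in eight of ten counted steps the barrier shifts the same way, by +1.0 kcal/mol at one end and +3.6 kcal/mol at the other. On the present step 43.8 kcal/mol plus 3.0 kcal/mol comes out at 46.8 kcal/mol; computed in the conductor-like model of acetonitrile, the barrier is 47.2 kcal/mol; the two lie 0.4 kcal/mol apart, inside the margin; with nothing added the gap would be 3.4 kcal/mol.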